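The bonds to be broken and made are read from the labelled reaction `CC(C)(C)[C:10]1=[C:3](c2ccncc2)[C:8](=[O:7])[C:9](=[O:6])[O:5]1>>CC(C)(C)[C:10]([C:3](c1ccncc1)=[C:8]=[O:7])=[O:5].[C-:9]#[O+:6]`. As drawn, from left to right, this step is a loss of carbon monoxide from a furan-2,3-dione to an alpha-oxoketene. Two bonds break, O5-C9 and C9-C8, and both end at C9. No two atoms that are separate in the reactant become bonded in the products. The reactant is a ring of five atoms, O5, C9, C8, C3 and C10. C9 is a carbonyl carbon, joined to the ring oxygen O5 and doubly bonded to O6. Its ring neighbour C8 is a ketone carbon, doubly bonded to O7. C3 and C10 share the carbon-carbon double bond of the ring. C10 carries a tert-butyl group as well as O5, and C3 carries a pyridine ring, attached through the carbon para to the pyridine nitrogen. With C9 gone, the ring opens to a chain. O5 stays on C10 alone, and O5-C10 rises to a double bond, which makes C10 a ketone carbon bearing the tert-butyl group. C3-C10 drops to a single bond. C8-C3 rises to a double bond, and C8 is then bonded to just two atoms, C3 and O7, as the central carbon of the ketene. The other product is carbon monoxide: C9-O6 rises to a triple bond, drawn with a negative formal charge on C9 and a positive one on O6. Each barrier stands above the reactant at its lowest located minimum; one level serves throughout, B3LYP-D3(BJ)/def2-SVP, and the energies are electronic; the structures are the gas-phase ones throughout, and a solvent model is laid on them in single-point calculations. From the gas phase to a conductor-like polarizable continuum model of toluene this step's barrier goes from 34.0 kcal/mol to 36.1 kcal/mol, and the shift is +2.1 kcal/mol. Looking at all 368 counted steps of this class, the shifts centre on a median of +1.7 kcal/mol, with eight of ten inside +0.9 kcal/mol to +2.0 kcal/mol; this step belongs to those counted and lies above that span. Should a further step of the class come up, the estimate of the barrier in the conductor-like model of toluene is the value in the gas phase plus 1.7 kcal/mol, the margin being 0.8 kcal/mol, the farthest that the span runs from its median; the margin tells how well the one medium's barrier can stand in for the other's, nothing on the continuum model's accuracy. For the step at hand, 34.0 kcal/mol plus 1.7 kcal/mol gives 35.7 kcal/mol, and the calculation in the conductor-like model of toluene has 36.1 kcal/mol, so that 0.4 kcal/mol lies between the two, inside the margin; with nothing added the gap would be 2.1 kcal/mol; a step past the span's end nearer the median may still be inside the margin, which goes by the longer side.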